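The chloro member: `C[C:6](Cl)=[C:1]=O.CCC[CH:5]=[O:3]>>CCC[C@@H:5]1[C@@:6](C)(Cl)[C:1](=O)[O:3]1`. The methoxy member: `CO[C:6](C)=[C:1]=O.CCC[CH:5]=[O:3]>>CCC[C@H:5]1[C@:6](C)(OC)[C:1](=O)[O:3]1`. One class holds both reactions shown: taken from left to right as drawn, either one is a [2+2] cycloaddition of a ketene with a carbonyl compound to a beta-lactone. Both left-hand sides contain butanal, with the carbonyl carbon C5, which bears a propyl group and a hydrogen, and the carbonyl oxygen O3. Beside it stands a ketene, in which C1 carries the ketene oxygen and is double-bonded to C6, and C6 carries a methyl group. Each right-hand side is a single molecule, a beta-lactone with a four-membered ring. The ring atoms are C5, C6, C1 and O3. The new bonds are C6-C5, which joins the substituted ketene carbon to the aldehyde carbon, and C1-O3, which joins the central ketene carbon to the aldehyde oxygen. C6-C1 drops to a single bond, and C5-O3 drops to a single bond. The one group that is changed stands on C6: a chlorine atom in the chloro member, and a methoxy group, attached through its oxygen, in the methoxy member. On the left-hand side of each reaction this group sits directly on a ketene carbon whose bond to C1 changes. On the right-hand side it sits on the same atom, C6, now a ring carbon next to C5 and C1 and across the ring from O3. Lower means more negative or less positive, and a lower member is named only where the two differ by more than 1.0 kcal/mol; the four reaction energies are electronic energies, computed for the gas phase; for both members the reaction energy is taken between the separate, relaxed molecules of the two sides, right-hand side less left-hand side; the same structures, those optimised at B3LYP-D3(BJ)/def2-SVP, are used at both levels. At B3LYP-D3(BJ)/def2-SVP the chloro member shows a reaction energy of -37.9 kcal/mol, the methoxy member one of -41.4 kcal/mol; the two differ by 3.5 kcal/mol, with the methoxy member the lower. The reaction energies at ωB97M-V/def2-TZVP are -39.4 kcal/mol (the chloro member) and -43.3 kcal/mol (the methoxy member); the two differ by 3.9 kcal/mol, with the methoxy member the lower. The difference, the methoxy member's reaction energy less the chloro member's, is what a formal exchange would cost or give: the methoxy member's reaction forwards together with the chloro member's backwards. The step from B3LYP-D3(BJ)/def2-SVP to ωB97M-V/def2-TZVP changes the reaction energy of the chloro member by -1.5 kcal/mol and that of the methoxy member by -1.9 kcal/mol; the difference between the two changes by 0.4 kcal/mol, from -3.5 kcal/mol to -3.9 kcal/mol. Within the class (461 counted pairs from 357 reactions), a pair's difference changes by a median of 0.4 kcal/mol, against 0.8 kcal/mol for a reaction energy alone, both as sizes; in eight pairs out of ten the change is 0.9 kcal/mol or less; of 393 pairs with a lower member at B3LYP-D3(BJ)/def2-SVP, that member is still the lower at ωB97M-V/def2-TZVP in 382, the other one in none, and the call is too close in 11; that count includes this pair. In the case of one more pair from this class, the difference at B3LYP-D3(BJ)/def2-SVP serves as the estimate at ωB97M-V/def2-TZVP, to within 0.9 kcal/mol eight times out of ten; of the 393 ranked pairs the ranking survives in 382; single reaction energies are shifted at least twice as much, 0.8 kcal/mol against 0.4 kcal/mol in the median; the 0.9 kcal/mol reflects how the differences scatter, not how accurate either level is. This pair: a change of 0.4 kcal/mol in the difference, within the 0.9 kcal/mol that covers eight pairs in ten; the methoxy member stays the lower member, at B3LYP-D3(BJ)/def2-SVP and at ωB97M-V/def2-TZVP.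

How often such an estimate holds was counted on some computed cases of the class; for further cases it may hold less often.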